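What barrier and what reaction energy does this step have at each level of theory, when all the levels share one set of optimised structures?

From `C[C:7]1=[CH:3][CH:9]=[C:8](c2ccccc2F)[CH2:5][S:1](=O)(=O)[CH2:4]1>>C[C:7](/[CH:3]=[CH:9]\[C:8](c1ccccc1F)=[CH2:5])=[CH2:4].O=[S:1]=O`, the bonds that have to break are C5-S1 and C4-S1, and no bond forms between atoms that were apart. Along the carbon chain, C5-C8 rises to a double bond, C9-C3 rises to a double bond and C7-C4 rises to a double bond, while C8-C9 drops to a single bond and C3-C7 drops to a single bond. S1 leaves with its two oxygen atoms as `O=S=O`, and the seven-membered ring of `C[C:7]1=[CH:3][CH:9]=[C:8](c2ccccc2F)[CH2:5][S:1](=O)(=O)[CH2:4]1` opens to the chain `[CH2:4]=[C:7](C)/[CH:3]=[CH:9]\[C:8](=[CH2:5])c1ccccc1F`. The methyl group stays on C7 and the fluorophenyl group stays on C8. The step drawn here, read from left to right, is a cheletropic loss of sulfur dioxide from a 2,7-dihydrothiepine 1,1-dioxide to a hexa-1,3,5-triene whose middle double bond is cis along the chain.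

The saddle point and the minima on both sides were optimised at B3LYP-D3(BJ)/def2-SVP, and every other level is a single point on those geometries. How high is the barrier at each level, and how far apart do the numbers stand? Barriers are counted from the reactant at its lowest located minimum; unless something else is named they are given in electronic energy, in the gas phase, at B3LYP-D3(BJ)/def2-SVP.

Begin with the two levels that keep the basis set of the geometry's own level. For the one that shares the name B3LYP, going from B3LYP-D3(BJ)/def2-SVP to B3LYP/def2-SVP//B3LYP-D3(BJ)/def2-SVP, in electronic energy in the gas phase, lowers the barrier, counted from the reactant at its lowest located minimum, by 1.2 kcal/mol. For the second of the pair, going from B3LYP-D3(BJ)/def2-SVP to ωB97X-D/def2-SVP//B3LYP-D3(BJ)/def2-SVP, in electronic energy in the gas phase, raises the barrier, counted from the reactant at its lowest located minimum, by 10.5 kcal/mol. Two levels remain, and both use the other basis set. With the first of these, going from B3LYP-D3(BJ)/def2-SVP to PBE0-D3(BJ)/def2-TZVP//B3LYP-D3(BJ)/def2-SVP, in electronic energy in the gas phase, raises the barrier, counted from the reactant at its lowest located minimum, by 13.0 kcal/mol. With the second, going from B3LYP-D3(BJ)/def2-SVP to M06-2X/def2-TZVP//B3LYP-D3(BJ)/def2-SVP, in electronic energy in the gas phase, raises the barrier, counted from the reactant at its lowest located minimum, by 13.8 kcal/mol.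

Now the barriers themselves, in the same order. To stretch C5-S1 and C4-S1 as far as the saddle point, the geometry's own level needs a barrier of 22.2 kcal/mol in electronic energy above the reactant at its lowest located minimum at B3LYP-D3(BJ)/def2-SVP in the gas phase. The next entry for this ring opening is a barrier of 21.0 kcal/mol in electronic energy above the reactant at its lowest located minimum at B3LYP/def2-SVP//B3LYP-D3(BJ)/def2-SVP in the gas phase. Then comes a barrier of 32.7 kcal/mol in electronic energy above the reactant at its lowest located minimum at ωB97X-D/def2-SVP//B3LYP-D3(BJ)/def2-SVP in the gas phase. The pair with the other basis set opens with a barrier of 35.2 kcal/mol in electronic energy above the reactant at its lowest located minimum at PBE0-D3(BJ)/def2-TZVP//B3LYP-D3(BJ)/def2-SVP in the gas phase. It closes with a barrier of 36.0 kcal/mol in electronic energy above the reactant at its lowest located minimum at M06-2X/def2-TZVP//B3LYP-D3(BJ)/def2-SVP in the gas phase.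

What separates the reactant from the two products at each level? The geometry's own level assigns the ring opening a reaction energy of 21.0 kcal/mol in electronic energy between the separate, relaxed molecules of the two sides at B3LYP-D3(BJ)/def2-SVP in the gas phase. Next in the same order stands a reaction energy of 13.8 kcal/mol in electronic energy between the separate, relaxed molecules of the two sides at B3LYP/def2-SVP//B3LYP-D3(BJ)/def2-SVP in the gas phase. The third entry is a reaction energy of 23.9 kcal/mol in electronic energy between the separate, relaxed molecules of the two sides at ωB97X-D/def2-SVP//B3LYP-D3(BJ)/def2-SVP in the gas phase. The fourth is a reaction energy of 36.0 kcal/mol in electronic energy between the separate, relaxed molecules of the two sides at PBE0-D3(BJ)/def2-TZVP//B3LYP-D3(BJ)/def2-SVP in the gas phase. The fifth and final entry is a reaction energy of 27.3 kcal/mol in electronic energy between the separate, relaxed molecules of the two sides at M06-2X/def2-TZVP//B3LYP-D3(BJ)/def2-SVP in the gas phase.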